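`COc1ccccc1[C:9](=[O:4])[CH2:1][SiH:3](C)C>>COc1ccccc1[C:9]([O:4][SiH:3](C)C)=[CH2:1]` is the 2-methoxyphenyl member, and `C[SiH:3](C)[CH2:1][CH:9]=[O:4]>>C[SiH:3](C)[O:4][CH:9]=[CH2:1]` is the hydrogen member. As drawn, from left to right, either reaction is a 1,3-shift of a silyl group from carbon to oxygen.

The single change between the two structures is the group on C9: a 2-methoxyphenyl ring in the 2-methoxyphenyl member, a hydrogen atom in the hydrogen member. In the 2-methoxyphenyl member the ring is joined to C9 through one of its carbons, and the methoxy group stands on the adjacent ring carbon. The reactant of the 2-methoxyphenyl member is a ketone, that of the hydrogen member an aldehyde. In each, C9 is the carbonyl carbon, double-bonded to O4 and single-bonded to the methylene carbon C1, and C1 carries the silyl group: Si3, which bears two methyl groups and one hydrogen. The bond changes are the same in both members. The new Si3-O4 bond forms and the Si3-C1 bond breaks. The changed group sits on C9, an atom in neither of these bonds but directly next to C1 and O4, the atoms that exchange Si3. C9-O4 drops to a single bond, and C1-C9 rises to a double bond. The products are silyl enol ethers, in which C1 ends as a terminal methylene group and O4 bridges C9 and Si3, with the group on C9 untouched.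

No lower barrier is named where the two lie within 1.0 kcal/mol; the geometries come from the gas phase for both media; the two barriers have the same kind of zero: the reactant at its lowest located minimum; every barrier below is an electronic energy at B3LYP-D3(BJ)/def2-SVP. In the gas phase, the 2-methoxyphenyl member has a barrier of 33.4 kcal/mol and the hydrogen member one of 35.0 kcal/mol; between the two lies a gap of 1.6 kcal/mol, the 2-methoxyphenyl member being the lower. In a conductor-like polarizable continuum model of acetonitrile the barrier is 33.7 kcal/mol for the 2-methoxyphenyl member and 36.0 kcal/mol for the hydrogen member; between the two lies a gap of 2.3 kcal/mol, the 2-methoxyphenyl member being the lower. Set against the gas phase, the conductor-like model of acetonitrile moves the 2-methoxyphenyl member's barrier by +0.3 kcal/mol and the hydrogen member's by +1.0 kcal/mol; the hydrogen member's barrier less the 2-methoxyphenyl member's makes a gap of +1.6 kcal/mol before the change and of +2.3 kcal/mol after, a move of 0.7 kcal/mol. For the 196 pairs counted in this class, which 185 reactions make up, by size, the median move is 0.8 kcal/mol for a barrier and 0.5 kcal/mol for a gap, and eight gaps of ten move by 0.9 kcal/mol or less; among the 127 pairs with a called gap in the gas phase the order is the same in the conductor-like model of acetonitrile for 114, the other way round for none and too close to call for 13; the count takes in this pair too. As for a further pair of this class, the gap in the gas phase carries over to the conductor-like model of acetonitrile as it is, within 0.9 kcal/mol in eight cases of ten; the barriers themselves move somewhat further: 0.8 kcal/mol in the median against 0.5 kcal/mol, less than twice as far; the 0.9 kcal/mol comes from the spread of the gaps' moves and says nothing of the error of the continuum model. This pair's gap moves by 0.7 kcal/mol, within the allowance of 0.9 kcal/mol; the 2-methoxyphenyl member has the lower barrier in the gas phase and in the conductor-like model of acetonitrile alike: the order holds.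

How often such an estimate holds was counted on some computed cases of the class; for further cases it may hold less often.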